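Bonds to make and break in `CN=[C:1]=[N:9]C.c1coc([C:6](=[O:8])[OH:3])n1>>C/N=[C:1](/[NH:9]C)[O:8][C:6](c1ncco1)=[O:3]`: N9-H3 and C1-O8 are new, and O3-H3 is lost. The step drawn here, read from left to right, is an addition of a carboxylic acid to a carbodiimide over a ring of six, giving the O-acylisourea.

Left side, two molecules. One is dimethylcarbodiimide, `CN=[C:1]=[N:9]C`: C1 is its central carbon, N9 is one of the two nitrogens double-bonded to it, and a methyl group sits on N9. The other, `[O:8]=[C:6]([OH:3])c1ncco1`, is a carboxylic acid on a five-membered oxazole ring. The ring carbon between the ring oxygen and the ring nitrogen carries C6. Careful with the two oxygens here: O8 is the carbonyl oxygen, double-bonded to C6, and O3 is the hydroxyl oxygen, the one that holds H3.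

Right side, one molecule, `C/N=[C:1](/[NH:9]C)[O:8][C:6](=[O:3])c1ncco1`. H3 has passed from O3 to N9, and N9-C1 drops to a single bond. The new C1-O8 bond puts O8 between C1 and C6, and O8-C6 drops to a single bond. C6-O3 rises to a double bond. Easy to mix up when reading the drawing: the carbonyl oxygen of the product is O3, the former hydroxyl oxygen, while the bridging oxygen is O8, the former carbonyl oxygen. On the product side, C1 has single bonds to both O8 and N9.

Energies, geometries and harmonic frequencies alike come from B3LYP-D3(BJ)/def2-SVP, gas phase; each reaction energy is the difference between the separate, relaxed molecules of the two sides: what the product side has, less what the reactant side has; throughout this class two molecules become one; free energies are for ideal gases at 298.15 K, each species at 1 atm. The correction of this step is +14.9 kcal/mol: its reaction energy is -21.1 kcal/mol in electronic energy and -6.2 kcal/mol in free energy. The entropy term alone comes to +12.9 kcal/mol: the product is one molecule where two moved and turned freely, and that motion is now vibration; beside the entropy term stands +2.0 kcal/mol of zero-point energy and thermal enthalpy. For the 22,021 computed steps of whatever class in which two molecules become one, the largest with 28 non-hydrogen atoms, the correction has a median of +18.1 kcal/mol, and four in five lie between +16.1 kcal/mol and +19.7 kcal/mol; where no class is known, add 18.1 kcal/mol to the electronic reaction energy and keep a margin of 2.0 kcal/mol. That count is mostly of cycloadditions, though, and a whole class of any kind can lie outside its margin, often at about 15 kcal/mol. For the 49 steps counted in this class alone the correction has a median of +15.1 kcal/mol and spans +14.5 kcal/mol to +16.5 kcal/mol in four cases of five; this step's own correction lies inside that range. For a further step of the class: add 15.1 kcal/mol to its electronic reaction energy to obtain the one in free energy; margin 1.4 kcal/mol, that range's farthest reach from its median; the two margins come from how far the corrections scatter; the error of the level itself is in neither. Here the rule by the count of molecules yields -3.0 kcal/mol and the calculation -6.2 kcal/mol: a gap of 3.2 kcal/mol, outside that rule's margin of 2.0 kcal/mol. The class's rule on this step: -21.1 kcal/mol plus 15.1 kcal/mol gives -6.0 kcal/mol, 0.2 kcal/mol from the computed -6.2 kcal/mol, inside the class's margin of 1.4 kcal/mol; on this step the class's rule is the closer of the two.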